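`COC[N:5]=[N+:7]=[N-:3].COC(=O)OC[C:1]#[CH:9]>>COC[n:5]1[n:7][n:3][c:1](COC(=O)OC)[cH:9]1`

`COC[N:5]=[N+:7]=[N-:3].FC(F)(F)C[C:1]#[CH:9]>>COC[n:5]1[n:7][n:3][c:1](CC(F)(F)F)[cH:9]1`

Taken from left to right as drawn, each of the two reactions is a 1,3-dipolar cycloaddition of an azide to an alkyne.

Both reactions start from the same azide, with a methoxymethyl group on N5, N7 in the middle of the chain and N3 at its open end. The partner in both is a terminal alkyne, with hydrogen on C9 and a methylene carbon on C1. Each left-hand side holds two separate molecules; each right-hand side holds one. That one molecule is a triazole, a ring of five atoms. Two new bonds make the ring: N5-C9 forms and N3-C1 forms. The triple bond between C9 and C1 is gone, and those two atoms stay joined as neighbours in the ring. No bond breaks outright in the drawing. The one group that is changed hangs on the methylene carbon: the methoxycarbonyloxy member carries its methoxycarbonyloxy group there, attached through oxygen, and the trifluoromethyl member carries its trifluoromethyl group there, attached through carbon. On the left-hand side the methylene carbon stands between that group and C1, an alkyne carbon. On the right-hand side the methylene carbon stands between that group and C1, a ring atom.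

Either member's reaction energy is a difference between the separate, relaxed molecules of the two sides: right-hand side less left-hand side; what is compared throughout is the electronic reaction energy in the gas phase; the structures of reactants and products were optimised once, at B3LYP-D3(BJ)/def2-SVP, and both levels use them; lower means more negative or less positive, and a lower member is named only where the two differ by more than 1.0 kcal/mol.

At B3LYP-D3(BJ)/def2-SVP the methoxycarbonyloxy member shows a reaction energy of -79.0 kcal/mol, the trifluoromethyl member one of -77.1 kcal/mol; the difference comes to 1.9 kcal/mol, and the lower value belongs to the methoxycarbonyloxy member.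

For the reaction energy at B3LYP-D3(BJ)/def2-TZVP the calculation returns -70.4 kcal/mol for the methoxycarbonyloxy member and -68.5 kcal/mol for the trifluoromethyl member, so that the methoxycarbonyloxy member lies 1.9 kcal/mol lower.

The difference, the trifluoromethyl member's reaction energy less the methoxycarbonyloxy member's, is itself a reaction energy: that of a formal exchange, the trifluoromethyl member's reaction run forwards and the methoxycarbonyloxy member's run backwards.

The methoxycarbonyloxy member's reaction energy shifts by +8.6 kcal/mol between B3LYP-D3(BJ)/def2-SVP and B3LYP-D3(BJ)/def2-TZVP; the trifluoromethyl member's shifts by +8.6 kcal/mol: the difference stays at +1.9 kcal/mol, the same to the tenth.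

Within the class (697 counted pairs from 504 reactions), by size, reaction energies shift by 8.3 kcal/mol in the median and differences change by 0.5 kcal/mol; eight in ten differences change by no more than 0.9 kcal/mol; for the 438 pairs that can be ranked at B3LYP-D3(BJ)/def2-SVP, the ranking at B3LYP-D3(BJ)/def2-TZVP is the same in 390, reversed in none and too close to call in 48; the pairs counted for the class include this pair.

For a pair of the class that was not counted, no correction is applied: the difference at B3LYP-D3(BJ)/def2-SVP is taken over at B3LYP-D3(BJ)/def2-TZVP, and eight times out of ten that misses by 0.9 kcal/mol or less; the lower member stays the lower in 390 of 438 pairs that can be ranked; single reaction energies are shifted at least twice as much, 8.3 kcal/mol against 0.5 kcal/mol in the median; the 0.9 kcal/mol reflects how the differences scatter, not how accurate either level is.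

In this pair the difference is the same to the tenth at both settings, within the rule's 0.9 kcal/mol; and the methoxycarbonyloxy member keeps the lower reaction energy from B3LYP-D3(BJ)/def2-SVP to B3LYP-D3(BJ)/def2-TZVP.

How often such an estimate holds was counted on some computed cases of the class; for further cases it may hold less often.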